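The bonds to be made and broken in this step are named by the atom labels of the reaction `COc1ccc([C:2]2=[C:9](C)[C:4](=O)[C:8](=[O:7])[N:6]2C)cc1>>COc1ccc(/[C:2]([C:9](C)=[C:4]=O)=[N:6]\C)cc1.[C-:8]#[O+:7]`. As drawn, from left to right, this step is a loss of carbon monoxide from a pyrrole-2,3-dione to an imidoylketene. The reactant is built on a five-membered ring whose atoms run N6, C2, C9, C4, C8 and back to N6. N6 carries a methyl group and is bonded to both C2 and C8. C2 carries a para-methoxyphenyl group and is joined to C9 by the one carbon-carbon double bond of the ring. C9 carries a methyl group. C4 and C8 are adjacent carbonyl carbons: C4 holds a ketone oxygen, while C8 holds O7 and is bonded to N6 as the carbon of an amide. Two bonds break, N6-C8 and C8-C4. These are the two bonds that hold C8 in the ring. C8 leaves with O7 as carbon monoxide, and the rest of the ring opens into a chain. Four further bonds change order. C8-O7 rises to a triple bond, with a formal negative charge on C8 and a formal positive charge on O7. N6-C2 rises to a double bond, and N6 now bears C2 and its methyl group as the nitrogen of an imine. C9-C2 drops to a single bond. C4-C9 rises to a double bond, and C4 now bears C9 and its oxygen through two double bonds as the central carbon of a ketene. C2 keeps the para-methoxyphenyl group, and C9 keeps its methyl group. Electronic energies in the gas phase, barriers from the reactant at its lowest located minimum; both levels on geometries from B3LYP-D3(BJ)/def2-SVP. From B3LYP-D3(BJ)/def2-SVP to B3LYP-D3(BJ)/def2-TZVP this step's barrier goes from 51.3 kcal/mol to 46.2 kcal/mol: by -5.1 kcal/mol. The 125 steps of its class computed alike show -5.1 kcal/mol in the median for that change, eight of ten between -5.6 kcal/mol and -4.6 kcal/mol: this step lies inside that span. For a next step of this class computed alike: add the class's median to the barrier at B3LYP-D3(BJ)/def2-SVP and allow for 0.5 kcal/mol: in eight of ten or more of these steps the sum lay that near the barrier at B3LYP-D3(BJ)/def2-TZVP. On this step itself 51.3 kcal/mol with the median added gives 46.2 kcal/mol, 0.0 kcal/mol from the 46.2 kcal/mol at B3LYP-D3(BJ)/def2-TZVP: within that allowance; without the median added the miss is 5.1 kcal/mol; this step is one of the 125 steps counted.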